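`O=[C:5]1[CH:8]=[C:6](c2ccccn2)[C@@H:4]1F`

Look at the four-membered ring before anything else, and go round it with me. C5 carries the carbonyl oxygen. C4, bonded to both C5 and C6, carries a fluorine and a hydrogen. C6 carries a pyridine ring, attached through the ring carbon beside the nitrogen, and shares the double bond with C8. C8 has one hydrogen and is bonded to C5. Here is the step as drawn: `O=[C:5]1[CH:8]=[C:6](c2ccccn2)[C@@H:4]1F>>O=[C:5]=[CH:8]/[C:6](c1ccccn1)=[CH:4]\F`. As drawn, from left to right, this step is an electrocyclic ring opening of a cyclobutenone to a vinylketene. Which bonds change? C5-C4 breaks. C5-C8 rises to a double bond, C6-C4 rises to a double bond, and C8-C6 drops to a single bond. The fluorine stays on C4, and the pyridine ring stays on C6.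

So what do you want to know? How high is the saddle point of this opening, what is the reaction energy, and how far do both numbers differ from level to level? You need the origin of the structures now: the saddle point and the minima on both sides were optimised at B3LYP-D3(BJ)/def2-SVP, and every other level here is a single point on those geometries. What follows is electronic energy at B3LYP-D3(BJ)/def2-SVP in the gas phase wherever nothing else is named, with each barrier counted from the reactant at its lowest located minimum. For the saddle point, the calculation finds a barrier in electronic energy above the reactant at its lowest located minimum at B3LYP-D3(BJ)/def2-SVP in the gas phase that comes to 34.0 kcal/mol. For the whole step, you have a reaction energy of -4.8 kcal/mol in electronic energy between the separate, relaxed molecules of the two sides at B3LYP-D3(BJ)/def2-SVP in the gas phase.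

The next single point yields a barrier in electronic energy above the reactant at its lowest located minimum at B3LYP/def2-SVP//B3LYP-D3(BJ)/def2-SVP in the gas phase that comes to 34.5 kcal/mol. Beside it stands a reaction energy of -4.1 kcal/mol in electronic energy between the separate, relaxed molecules of the two sides at B3LYP/def2-SVP//B3LYP-D3(BJ)/def2-SVP in the gas phase. And the dispersion term? At B3LYP-D3(BJ)/def2-SVP, in electronic energy, the D3(BJ) dispersion term moves the barrier, counted from the reactant at its lowest located minimum, by 0.6 kcal/mol, which counts as about the same.

Now take a pair of single points. The first yields a barrier in electronic energy above the reactant at its lowest located minimum at M06-2X/6-31G(d)//B3LYP-D3(BJ)/def2-SVP in the gas phase that comes to 37.8 kcal/mol. With it comes a reaction energy of -1.4 kcal/mol in electronic energy between the separate, relaxed molecules of the two sides at M06-2X/6-31G(d)//B3LYP-D3(BJ)/def2-SVP in the gas phase. Set against B3LYP-D3(BJ)/def2-SVP, M06-2X/6-31G(d)//B3LYP-D3(BJ)/def2-SVP raises the barrier, counted from the reactant at its lowest located minimum, by 3.8 kcal/mol, both in electronic energy in the gas phase. The second yields a barrier in electronic energy above the reactant at its lowest located minimum at M06-2X/def2-TZVP//B3LYP-D3(BJ)/def2-SVP in the gas phase that comes to 36.6 kcal/mol. With it comes a reaction energy of -3.1 kcal/mol in electronic energy between the separate, relaxed molecules of the two sides at M06-2X/def2-TZVP//B3LYP-D3(BJ)/def2-SVP in the gas phase. Set against B3LYP-D3(BJ)/def2-SVP, M06-2X/def2-TZVP//B3LYP-D3(BJ)/def2-SVP raises the barrier, counted from the reactant at its lowest located minimum, by 2.6 kcal/mol, both in electronic energy in the gas phase.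

What remains? Two further single points. The first of them yields a barrier in electronic energy above the reactant at its lowest located minimum at PBE0-D3(BJ)/def2-SVP//B3LYP-D3(BJ)/def2-SVP in the gas phase that comes to 36.8 kcal/mol. For the whole step, you have a reaction energy of -0.7 kcal/mol in electronic energy between the separate, relaxed molecules of the two sides at PBE0-D3(BJ)/def2-SVP//B3LYP-D3(BJ)/def2-SVP in the gas phase. Set against B3LYP-D3(BJ)/def2-SVP, PBE0-D3(BJ)/def2-SVP//B3LYP-D3(BJ)/def2-SVP raises the barrier, counted from the reactant at its lowest located minimum, by 2.9 kcal/mol, both in electronic energy in the gas phase. The last single point yields a barrier in electronic energy above the reactant at its lowest located minimum at ωB97M-V/def2-TZVP//B3LYP-D3(BJ)/def2-SVP in the gas phase that comes to 37.5 kcal/mol. Beside it stands a reaction energy of -0.6 kcal/mol in electronic energy between the separate, relaxed molecules of the two sides at ωB97M-V/def2-TZVP//B3LYP-D3(BJ)/def2-SVP in the gas phase. Set against B3LYP-D3(BJ)/def2-SVP, ωB97M-V/def2-TZVP//B3LYP-D3(BJ)/def2-SVP raises the barrier, counted from the reactant at its lowest located minimum, by 3.5 kcal/mol, both in electronic energy in the gas phase.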